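What has to be known, and what can be read without any calculation? Start with the drawings, at the reactant end of the path, where two separate molecules stand. One is the aryl azide `[N-:4]=[N+:7]=[N:5]c1ccc(Cl)cc1`, a chain of three nitrogens. N5 carries the para-chlorophenyl ring, N7 in the middle has the positive formal charge, and N4 at the free end has the negative one. The other molecule is `[CH2:6]=[C:1](C)[N+](=O)[O-]`, an alkene with a methylene end, C6, and a second carbon, C1, that bears a methyl group and the nitro group.

Now the other end of the arrow, the product `C[C@@:1]1([N+](=O)[O-])[CH2:6][N:5](c2ccc(Cl)cc2)[N:7]=[N:4]1`. Check the labels with care. N5, the nitrogen with the aryl ring, is bonded to the methylene carbon C6. N4 is bonded to C1, the carbon with the methyl and nitro groups. The chain of nitrogens and the two alkene carbons have therefore closed into a ring of five atoms: C1, N4, N7, N5, C6. Two bonds form, N5-C6 and N4-C1. N5-N7 drops to a single bond, and so does C6-C1. The chlorine, the methyl group and the nitro group stay on the atoms that carried them.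

That much the drawings settle. They carry no energies and no positions on a path, and a careful reader takes nothing further on trust. Three questions stay open. Where on the path does the transition state lie? How high is it? Do N5-C6 and N4-C1 change together, or one after the other?

Any answer needs its terms fixed, since a height means nothing without a stated zero. Throughout, energies are given in electronic energy at B3LYP-D3(BJ)/def2-SVP in the gas phase, unless something else is named, and a barrier is counted from the complex of the two partners. Bonds in the making need a yardstick as well, and here charges are IAO charges and bond orders are Wiberg bond orders in the IAO basis.

Take the position of the summit along the path. The transition state lies at 44% of the stretch of the path in which the bonds change. Judged by how far the bond changes have come, the transition state is early.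

Next comes the height of that summit. The calculation finds an 18.8 kcal/mol barrier in electronic energy above the complex of the two partners at B3LYP-D3(BJ)/def2-SVP in the gas phase. A sceptic wants a second figure right beside it, and the computed set also holds a 21.8 kcal/mol barrier in electronic energy above the complex of the two partners at ωB97M-V/def2-TZVP//B3LYP-D3(BJ)/def2-SVP in the gas phase.

A height alone says nothing about the atoms, so the next thing to inspect is the pair of gaps that have to close, N5 to C6 and N4 to C1. At 50% of the stretch of the path in which the bonds change the electronic energy at B3LYP-D3(BJ)/def2-SVP in the gas phase is 18.3 kcal/mol above the complex of the two partners, with N5-C6 at 1.97 Å (bond order 0.49), N4-C1 at 2.12 Å (0.39).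

One point on the path cannot settle the question of timing. What is needed is the place where each new bond passes the middle of its own change, taken for each bond separately. N5-C6 reaches half of its change at 50% of the stretch of the path in which the bonds change, and N4-C1 reaches half of its change at 58% of that stretch.

How many stages does the path have, then? Along the path the bonds change in one stage.

What remains to check is the product end of the stretch, where the ring of five atoms has to stand. The final look goes to the same two bonds, with their lengths and orders read once more. At 96% of the stretch of the path in which the bonds change the electronic energy at B3LYP-D3(BJ)/def2-SVP in the gas phase is 9.2 kcal/mol below the complex of the two partners, with N5-C6 at 1.53 Å (bond order 0.92), N4-C1 at 1.64 Å (0.87).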